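This discussion begins at the reactant end of the path, where each atom is still bonded as drawn on the left of this scheme: `C/[N+:1]([O-:3])=[CH:8]/c1ccccc1F.C[C:2]#[C:9]C(F)F>>C[N:1]1[O:3][C:9](C(F)F)=[C:2](C)[C@H:8]1c1ccccc1F`. The step drawn here, read from left to right, is a 1,3-dipolar cycloaddition of a nitrone to an alkyne.

Take the left-hand side in turn. In the nitrone, N1 carries a methyl group and a formal positive charge, O3 is attached to N1 with a formal negative charge, and a double bond links N1 to C8. C8 holds one hydrogen and a phenyl ring with a fluorine atom ortho to the point of attachment. In the alkyne, a triple bond joins C2 to C9; C2 bears a methyl group and C9 a difluoromethyl group.

The right-hand side differs in these respects. Two bonds form, C8-C2 and O3-C9, and a ring of five atoms closes, running N1, O3, C9, C2, C8 and back to N1. C8-N1 drops to a single bond. C2-C9 is drawn there as a double bond, and N1 and O3 carry no formal charge. C8 becomes a stereocentre, with the configuration given in the drawing. The methyl group stays on N1, and the methyl and difluoromethyl groups stay on C2 and C9.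

Unless the sentence names something else, read every energy as electronic energy at B3LYP-D3(BJ)/def2-SVP in the gas phase and every barrier as measured from the complex of the two partners, and bond orders are Wiberg bond orders in the IAO basis. The pairs to watch along the path are C8 with C2 and O3 with C9, and the point at 2% of the stretch of the path in which the bonds change has an electronic energy at B3LYP-D3(BJ)/def2-SVP in the gas phase of 11.4 kcal/mol above the complex of the two partners, with 2.72 Å for C8-C2 (bond order 0.05), 2.45 Å for O3-C9 (0.06).

Where does the transition state lie? The transition state lies at 44% of the stretch of the path in which the bonds change. How far have the two forming bonds changed there? The two forming bonds have made 34% of their change in bond order at the transition state, on average: by that measure (under 40% early, over 60% late) it is early; where it lies on the way, in per cent of the stretch, is another measure. How high does the energy stand at that saddle point? The calculation gives a barrier that comes to 21.5 kcal/mol above the complex of the two partners, in electronic energy at B3LYP-D3(BJ)/def2-SVP in the gas phase. Beside it stands a barrier that comes to 22.5 kcal/mol above the complex of the two partners, in electronic energy at ωB97M-V/def2-TZVP//B3LYP-D3(BJ)/def2-SVP in the gas phase. The path runs in one stage.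

What do C8-C2 and O3-C9 look like at the close of the stretch? The point at 100% of the stretch of the path in which the bonds change has an electronic energy at B3LYP-D3(BJ)/def2-SVP in the gas phase of 18.4 kcal/mol below the complex of the two partners, with 1.58 Å for C8-C2 (bond order 0.93), 1.43 Å for O3-C9 (0.97). The point at 100% of that stretch is not the path's end: its energy stands 13.4 kcal/mol above the minimum at the product end of the path. The step as a whole has a reaction energy of -31.8 kcal/mol between the minima at the two ends of the path, in electronic energy at B3LYP-D3(BJ)/def2-SVP in the gas phase.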